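The ketone `C[C:4](=[O:2])C(C)(C)NN` carries at its carbonyl carbon C4 a methyl group and a quaternary carbon, and that quaternary carbon bears two methyl groups and a hydrazino group. The carbonyl oxygen O2 has no other neighbour than C4. The second reactant is molecular hydrogen, `[H][H]`, with the atoms Ha and Hb. The product is the secondary alcohol `C[CH:4]([OH:2])C(C)(C)NN`. In the drawn structures C4-Hb forms, O2-Ha forms and Ha-Hb breaks, while C4-O2 drops to a single bond. The reacting atoms C4, O2, Ha and Hb close a ring of four atoms at the transition state.

From the structures one would expect a four-centre addition of an unpolar bond across a polar double bond to cost a great deal. The forecaster reasoned that the four atoms must come close to one plane and that the hydrogen molecule must stretch while neither new bond gives much back. It reasoned further that the orbital phases of the two partners would suit each other poorly, and it expected the barrier to lie beyond ordinary thermal reach. The forecaster thought that the alkyl groups on C4 should make hydride delivery slightly harder and that the hydrazino group would sit too remote to take part. On the sequence, the forecaster judged the oxygen to be the basic end, and it expected the hydrogen molecule to polarise toward that end, so that the bond to oxygen would develop while the bond between the hydrogens only lengthened gradually. The forecaster pictured a saddle point with the hydrogen molecule largely parted and both new bonds developed, which would be a late one. It expected a single saddle point for the whole event.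

Two conventions are needed for following the path: the level is B3LYP-D3(BJ)/def2-SVP in the gas phase and the energies are given in electronic energy, unless something else is named; a barrier is counted from the complex of the two partners. For the bonds, by bond order is meant the Wiberg bond order in the IAO basis.

The place to look at the reactant end is the hydrogen molecule and its distance from the carbonyl group: at 2% of the stretch of the path in which the bonds change the electronic energy at B3LYP-D3(BJ)/def2-SVP in the gas phase is 27.6 kcal/mol above the complex of the two partners, with C4-Hb at 1.93 Å (bond order 0.02), O2-Ha at 1.87 Å (0.00), Ha-Hb at 0.76 Å (0.86). Next comes the top of the path, where the four-membered ring of reacting atoms is in place. The saddle point corresponds to a barrier in electronic energy above the complex of the two partners at B3LYP-D3(BJ)/def2-SVP in the gas phase that comes to 65.9 kcal/mol. A single-point energy on the same geometry yields a barrier in electronic energy above the complex of the two partners at ωB97M-V/def2-TZVP//B3LYP-D3(BJ)/def2-SVP in the gas phase that comes to 67.1 kcal/mol. As to the height, the blind forecast of 72.0 kcal/mol for the barrier in electronic energy above the complex of the two partners at B3LYP-D3(BJ)/def2-SVP in the gas phase lies 6.1 kcal/mol over the calculated value. Where on the path does this summit stand? The transition state lies at 54% of the stretch of the path in which the bonds change. The blind forecast that the transition state would be late does not hold: judged by how far the bond changes have come, the transition state is central.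

Do the bonds change one by one? Concerning the sequence of these two bonds, the forecast that O2-Ha would change before Ha-Hb along the path stays open: the calculation does not settle it. On the product side the things to look at are the two new bonds to hydrogen and the separation of Ha from Hb: at 96% of the stretch of the path in which the bonds change the electronic energy at B3LYP-D3(BJ)/def2-SVP in the gas phase is 20.1 kcal/mol above the complex of the two partners, with C4-Hb at 1.26 Å (bond order 0.87), O2-Ha at 0.99 Å (0.77), Ha-Hb at 1.46 Å (0.01). For the profile as a whole, the blind forecast that the path would run in one stage holds: the path runs in one stage.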